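Look at the reaction as drawn: `C=C/[CH:6]=[N+:3](/C)[O-:4].FC(F)(F)C[C:5]#[CH:7]>>C=C[C@H:6]1[N:3](C)[O:4][C:5](CC(F)(F)F)=[CH:7]1`. C6 carries a vinyl group and one hydrogen, and it is double-bonded to N3. N3 carries a methyl group and the formal positive charge, while O4 carries the formal negative charge. In the alkyne, C7 is the terminal carbon with its hydrogen, and C5 carries a methylene group that leads on to the trifluoromethyl group. Which bonds must form? C6-C7 and O4-C5 are the new bonds, and they close a ring of five atoms: C6, N3, O4, C5 and C7. C6-N3 drops to a single bond, and C5-C7 drops from a triple to a double bond.

As drawn, from left to right, this step is a 1,3-dipolar cycloaddition of a nitrone to an alkyne.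

What would you expect from these structures alone? The forecaster reasoned that both new bonds would form in one concerted event. It thought the barrier would come mostly from distorting the two partners and from losing the conjugation of the nitrone. The forecaster reasoned that the vinyl group would help the saddle point slightly, but it expected some conjugation to be sacrificed as well. The trifluoromethyl group should pull electron density from the alkyne by induction and make it a better acceptor. The linear alkyne should have to bend considerably, and that should raise the barrier. For the overall energy, the forecaster judged that turning the alkyne pi bond and the nitrone pi system into two new single bonds would release much energy. It expected an alkyne to release more than an alkene would, since its pi bond should be weaker. It expected the lost vinyl conjugation to offset a little of this.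

Now to the calculation. What follows is electronic energy at ωB97M-V/def2-TZVP on geometries from B3LYP-D3(BJ)/def2-SVP in the gas phase, with each barrier counted from the separated molecules, wherever nothing else is named. For the climb to the saddle point, the calculation gives a barrier that comes to 12.5 kcal/mol above the separated molecules, in electronic energy at ωB97M-V/def2-TZVP//B3LYP-D3(BJ)/def2-SVP in the gas phase. The blind forecast of 14.0 kcal/mol for the barrier in electronic energy above the separated molecules at ωB97M-V/def2-TZVP//B3LYP-D3(BJ)/def2-SVP in the gas phase came out 1.5 kcal/mol too high, which counts as a hit.

What happens as you change the kind of energy? With zero-point energy you reach a barrier that comes to 13.3 kcal/mol above the separated molecules, in electronic energy with zero-point energy at ωB97M-V/def2-TZVP//B3LYP-D3(BJ)/def2-SVP in the gas phase. The enthalpy of activation is the heat content of the saddle point minus that of the reactants, which brings zero-point and thermal energy onto the electronic energy. Here you find a barrier that comes to 12.9 kcal/mol above the separated molecules, in enthalpy at ωB97M-V/def2-TZVP//B3LYP-D3(BJ)/def2-SVP in the gas phase. Free energy in the plain treatment brings a barrier that comes to 25.7 kcal/mol above the separated molecules, in free energy (harmonic, 1 atm) at ωB97M-V/def2-TZVP//B3LYP-D3(BJ)/def2-SVP in the gas phase. Treat the low modes after Grimme and you have a barrier that comes to 26.7 kcal/mol above the separated molecules, in free energy (low modes after Grimme, 1 atm) at ωB97M-V/def2-TZVP//B3LYP-D3(BJ)/def2-SVP in the gas phase. Change the standard state and you arrive at a barrier that comes to 24.8 kcal/mol above the separated molecules, in free energy (low modes after Grimme, 1 M) at ωB97M-V/def2-TZVP//B3LYP-D3(BJ)/def2-SVP in the gas phase. The harmonic counterpart is a barrier that comes to 23.8 kcal/mol above the separated molecules, in free energy (harmonic, 1 M) at ωB97M-V/def2-TZVP//B3LYP-D3(BJ)/def2-SVP in the gas phase.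

From where do you count? The second starting point brings a barrier that comes to 19.1 kcal/mol above the complex of the two partners, in electronic energy at ωB97M-V/def2-TZVP//B3LYP-D3(BJ)/def2-SVP in the gas phase. The same zero yields a barrier that comes to 20.9 kcal/mol above the complex of the two partners, in free energy (low modes after Grimme, 1 M) at ωB97M-V/def2-TZVP//B3LYP-D3(BJ)/def2-SVP in the gas phase. How far apart do the two zeros lie? Counted from the complex of the two partners the barrier in electronic energy at B3LYP-D3(BJ)/def2-SVP in the gas phase is 9.6 kcal/mol higher than counted from the separated molecules. Keep basis-set superposition in mind: with a double-zeta basis, partners that sit close use each other's basis functions, so the complex and the saddle point both come out a few kcal/mol too low relative to the separated molecules.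

Where does the step lead? The path ends at the ring `C=C[C@@H]1C=C(CC(F)(F)F)ON1C`. Its two ends show a reaction energy of -40.4 kcal/mol between the minima at the two ends of the path, in electronic energy at ωB97M-V/def2-TZVP//B3LYP-D3(BJ)/def2-SVP in the gas phase. The same two minima also show a reaction energy of -34.3 kcal/mol between the minima at the two ends of the path, in electronic energy at B3LYP-D3(BJ)/def2-SVP in the gas phase. The two sides show a reaction energy of -47.5 kcal/mol between the separate, relaxed molecules of the two sides, in electronic energy at ωB97M-V/def2-TZVP//B3LYP-D3(BJ)/def2-SVP in the gas phase. The blind forecast of -38.0 kcal/mol for the reaction energy in electronic energy between the separate, relaxed molecules of the two sides at ωB97M-V/def2-TZVP//B3LYP-D3(BJ)/def2-SVP in the gas phase came out 9.5 kcal/mol too high.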